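`C1CO[B:2]([CH2:9][C:3]#[CH:8])O1.C[CH:5]=[O:4]`

Two bonds have to be made and one has to be broken: C8-C5 and B2-O4 form, and C9-B2 breaks. Drawn out, the reaction is `C1CO[B:2]([CH2:9][C:3]#[CH:8])O1.C[CH:5]=[O:4]>>C[C@H:5]([CH:8]=[C:3]=[CH2:9])[O:4][B:2]1OCCO1`. As drawn, from left to right, this step is a propargylboration of an aldehyde, in which the far end of the triple bond takes the carbonyl carbon over a ring of six.

On the left, B2 belongs to a five-membered ring with two oxygen atoms and two methylene carbons, and it bears the chain C9, C3, C8 outside that ring. C9 is a methylene carbon joined to B2, and C3 and C8 share the triple bond, with C8 at the far end carrying one hydrogen. The other molecule is the aldehyde, with a methyl group on C5 and a double bond from C5 to O4.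

On the right, O4 is bonded to both B2 and C5, so C5 now holds a methyl group, a hydrogen, O4 and C8. The three carbons have become a chain with two double bonds, C8 to C3 and C3 to C9, and C9 is a terminal methylene. C3-C9 rises to a double bond and O4-C5 drops to a single bond. The five-membered ring at boron comes through unchanged.

From here on, the level is B3LYP-D3(BJ)/def2-SVP in the gas phase and the energies are given in electronic energy, unless something else is named; a barrier is counted from the complex of the two partners. Likewise, the bond orders are of Wiberg's kind, in the IAO basis and the charges are IAO charges. The atoms to look at on the climb are C5, B2 and C9. At 50% of the stretch of the path in which the bonds change the electronic energy at B3LYP-D3(BJ)/def2-SVP in the gas phase is 11.0 kcal/mol above the complex of the two partners, with C8-C5 at 2.41 Å (bond order 0.17), B2-O4 at 1.59 Å (0.64), C9-B2 at 1.69 Å (0.74).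

The reacting atoms B2, O4, C5, C8, C3 and C9 form a ring of six at the transition state. Where on the path does that transition state lie? The transition state comes at 58% of the stretch of the path in which the bonds change. Judged by how far the bond changes have come, the transition state is early.

How high does it stand? The calculation gives an 11.8 kcal/mol barrier in electronic energy above the complex of the two partners at B3LYP-D3(BJ)/def2-SVP in the gas phase. Beside that barrier stands a 14.6 kcal/mol barrier in electronic energy above the complex of the two partners at ωB97M-V/def2-TZVP//B3LYP-D3(BJ)/def2-SVP in the gas phase.

Now the bonds at boron. Do B2-O4 and C9-B2 change together or one after the other? Along the path C9-B2 lags behind B2-O4. B2-O4 reaches half of its change at 44% of the stretch of the path in which the bonds change, and C9-B2 reaches half of its change at 70% of that stretch. The path runs in one stage.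

And the new bond at C5, how does it compare with B2-O4 at the transition state? At the transition state, C8-C5 is less advanced than B2-O4. C8-C5 reaches half of its change at 67% of the stretch of the path in which the bonds change.

Then look at C8 and C9, the two ends of the carbon chain. At 75% of the stretch of the path in which the bonds change the electronic energy at B3LYP-D3(BJ)/def2-SVP in the gas phase is 2.8 kcal/mol above the complex of the two partners, with C8-C5 at 1.82 Å (bond order 0.69), B2-O4 at 1.44 Å (0.93), C9-B2 at 1.94 Å (0.38). The point at 75% of that stretch is not the path's end: its energy stands 38.4 kcal/mol above the minimum at the product end of the path. The step as a whole has a -35.6 kcal/mol reaction energy in electronic energy between the minima at the two ends of the path at B3LYP-D3(BJ)/def2-SVP in the gas phase.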